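What sits at the reacting atoms of this step, and which bonds change between them?

Look at the groups in the drawing, `COc1cccc(/[C:3](=[CH:6]/[CH-:2][N+:1]#[C:10]C)[CH3:5])c1>>COc1cccc([C:3](/[CH:6]=[CH:2]\[N:1]=[CH:10]\C)=[CH2:5])c1`: C3 carries the methyl carbon C5 and a benzene ring with a methoxy group meta to C3, and C10 carries another methyl group.

The step drawn here, read from left to right, is a [1,6] shift of hydrogen from a methyl group, cis to the dipole on the far carbon of the vinyl group, to the nitrile carbon of a C-vinyl nitrile ylide, giving a 2-azatriene.

In the reactant, the nitrile ylide, C3 is double-bonded to C6, and C6 is singly bonded to C2. C6 and C2 each bear one hydrogen. C2 carries the formal negative charge and is singly bonded to N1. N1 carries the formal positive charge and is triple-bonded to C10, which has no hydrogen at all in the reactant. H5 is one of the three hydrogens on C5.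

Now walk through the change. H5 passes from C5 to C10: H5-C5 breaks and H5-C10 forms. C5-C3 rises to a double bond, and C5 becomes a methylene end. C3-C6 drops to a single bond, and C6-C2 rises to a double bond. The triple bond between nitrogen and the nitrile carbon appears as a double bond in the product, where no atom carries a formal charge. C10 there bears the former H5 and its methyl group.

Nothing was optimised in a solvent model: the gas-phase geometries are kept, and the energy in such a model is computed on them as they are; the zero of every barrier is the reactant at its lowest located minimum; all barriers rest on electronic energies from B3LYP-D3(BJ)/def2-SVP.

From the gas phase to a conductor-like polarizable continuum model of acetonitrile this step's barrier goes from 12.6 kcal/mol to 13.8 kcal/mol, and the shift is +1.2 kcal/mol.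

Across the 166 steps counted in this class, the median shift of the barrier is +1.2 kcal/mol; eight of ten lie between +0.8 kcal/mol and +1.5 kcal/mol; this step belongs to those counted and lies within that span.

Should a further step of the class come up, the barrier in the gas phase plus 1.2 kcal/mol serves as the estimate of the one in the conductor-like model of acetonitrile; the margin on that is 0.4 kcal/mol, the span's greatest distance from the median; the margin is as wide as the shift scatters in the class and says nothing of a model's accuracy.

For the step at hand, 12.6 kcal/mol plus 1.2 kcal/mol gives 13.8 kcal/mol, the very value computed in the conductor-like model of acetonitrile, to the tenth; without the 1.2 kcal/mol of the rule the gap is 1.2 kcal/mol.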